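`[Pd+:5]<-1(<-[P:1](C)(C)C)(<-[P:4](C)(C)C)(<-[CH2:3]=[CH2:6]1)[c:2]1cn(c(nc1N)=O)-c1ccc(cc1)-c1ccccc1`

The organic partner is a cytosine ring with a biphenyl group on its ring nitrogen, and it sits on palladium Pd5 through the ring carbon C2, as the step shows: `[Pd+:5]<-1(<-[P:1](C)(C)C)(<-[P:4](C)(C)C)(<-[CH2:3]=[CH2:6]1)[c:2]1cn(c(nc1N)=O)-c1ccc(cc1)-c1ccccc1>>[Pd+:5]1(<-[P:1](C)(C)C)(<-[P:4](C)(C)C)<-[c:2]2([CH2:3][CH2:6]1)cn(c(nc2N)=O)-c1ccc(-c2ccccc2)cc1`. OrbMol v2 (a neural network potential) produced the structures and energies. The amino group stands on the ring carbon next to C2, and the carbonyl group lies between the ring nitrogens. The change drawn is an insertion of an alkene into a bond between cationic palladium and an aryl carbon. In the starting complex Pd5 bears two trimethylphosphine ligands, and the ethene unit C3-C6 completes the set, held side-on through both of its carbons. In the drawing C2-C3 forms while Pd5-C3 breaks, Pd5-C2 loosens and the C3-C6 double bond becomes a single bond. In the end form, Pd5, C6, C3 and C2 make up a ring, completed by the bond Pd5-C6. The phosphorus atoms P1 and P4 stay on Pd5 in both drawings, and the cytosine ring stays whole, with its amino group, its carbonyl group and its biphenyl group in their places.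

The drawing leaves several matters open. Does the alkene have to turn before it can insert? At the start the alkene already lies in the plane of the other ligands, and the cost of turning it from an upright form is not counted. Which ligands stand opposite each other on the metal, and does that arrangement change during the step? On Pd5, C2 lies opposite P1 at the start and C6 opposite P4 at the end, and no rearranged form was computed. Does C2 part from the metal once C3 has attached to it? C2 stays on Pd5 at the end in a looser hold, drawn as an arrow. What is the charge of the complex, and does anything balance it? The complex bears one positive charge, with no counterion.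

The distances then give the shape at the three points. How far has the new bond formed at the saddle point? At the transition state C2-C3 is 2.10 Å; it is 2.63 Å at the start and 1.52 Å at the end. Pd5-C2 is 2.06 Å at the start and 2.11 Å in the transition structure, and Pd5-C3 goes from 2.40 Å at the start to 2.45 Å in the transition structure and to 2.70 Å at the end. Within the former ethene unit, at the saddle point C6-C3 comes to 1.41 Å; it is 1.35 Å at the start and 1.52 Å at the end. Pd5-C6 is 2.15 Å in the transition structure and 2.06 Å at the end. The phosphorus ligands complete the picture. Pd5-P1 is 2.40 Å at the start, 2.33 Å at the saddle point and 2.26 Å at the end, and at the saddle point Pd5-P4 is 2.33 Å; it is 2.29 Å at the start and 2.42 Å at the end.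

OrbMol v2 was fitted to ωB97M-V/def2-TZVPD; a small network taught at that level on similar steps corrected the electronic energies. The energies complete the walk through this step. Values are gas-phase electronic energy, counted from the starting form. The insertion passes over a barrier that comes to 4.0 kcal/mol. The barrier belongs to a single initial conformer. The second minimum sits 24.6 kcal/mol below the first, and the step has a barrier of 28.6 kcal/mol for the way back.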